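`CCC[C:6]#[N+:9][S-:8].CS[CH:5]=[CH2:4]`

Notes for later, on a step that has to be read carefully from the drawing. Bonds to make: C6-C5 and S8-C4. Bonds to break outright: none as drawn. C6-N9 is drawn triple on the left and double on the right, and C5-C4 drops to a single bond. The whole step as drawn: `CCC[C:6]#[N+:9][S-:8].CS[CH:5]=[CH2:4]>>CCC[C:6]1=[N:9][S:8][CH2:4][C@@H:5]1SC`. As drawn, from left to right, this step is a 1,3-dipolar cycloaddition of a nitrile sulfide to an alkene.

Going through the partners. In `CCC[C:6]#[N+:9][S-:8]` a propyl chain hangs on C6, C6 is triply bonded to N9, and S8 sits on N9 at the end of the run. The formal charges are plus on N9 and minus on S8. In `[CH2:4]=[CH:5]SC` C5 bears a methylthio group and C4 is the methylene end of the double bond. Neither partner has a ring on the left side, so any ring on the right is new.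

Now the connections on the right side. C6 goes to C5, the carbon with the methylthio group, and S8 goes to C4, the methylene end. S8 stays on N9 in the drawing, so C6, N9, S8, C4 and C5 make up the new ring. The product `CCC[C:6]1=[N:9][S:8][CH2:4][C@@H:5]1SC` has a five-membered ring and carries no formal charges. In it, C5 is a stereocentre that still holds the methylthio group, and the propyl chain stays on C6, now a ring carbon.

What follows is electronic energy at B3LYP-D3(BJ)/def2-SVP in the gas phase wherever nothing else is named, with each barrier counted from the complex of the two partners. Charges are IAO charges and bond orders are Wiberg bond orders in the IAO basis.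

The pairs to watch along the path are C6 with C5 and S8 with C4. At 1% of the stretch of the path in which the bonds change the electronic energy at B3LYP-D3(BJ)/def2-SVP in the gas phase is 7.8 kcal/mol above the complex of the two partners, with C6-C5 at 2.71 Å (bond order 0.04), S8-C4 at 2.94 Å (0.07).

How high is the top of the climb? The calculation gives a 15.5 kcal/mol barrier in electronic energy above the complex of the two partners at B3LYP-D3(BJ)/def2-SVP in the gas phase. Beside it stands an 18.4 kcal/mol barrier in electronic energy above the complex of the two partners at ωB97M-V/def2-TZVP//B3LYP-D3(BJ)/def2-SVP in the gas phase.

Where does the transition state lie? The transition state comes at 38% of the stretch of the path in which the bonds change, and judged by how far the bond changes have come, the transition state is early. The path has a single stage.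

Now those two pairs again, C6 with C5 and S8 with C4. At 48% of the stretch of the path in which the bonds change the electronic energy at B3LYP-D3(BJ)/def2-SVP in the gas phase is 14.2 kcal/mol above the complex of the two partners, with C6-C5 at 2.09 Å (bond order 0.45), S8-C4 at 2.60 Å (0.43). The point at 48% of that stretch is not the path's end: its energy stands 47.2 kcal/mol above the minimum at the product end of the path. The calculation finds a reaction energy in electronic energy between the minima at the two ends of the path at B3LYP-D3(BJ)/def2-SVP in the gas phase that comes to -33.0 kcal/mol. B3LYP-D3(BJ)/def2-SVP puts this step's reaction energy too high: on the same geometries ωB97M-V/def2-TZVP gives -41.0 kcal/mol.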